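A: Look at `CO[C:4](=[CH2:3])[O:2][CH2:1][C:8](c1ccncc1)=[CH2:5]`. C4 carries a methoxy group, O2 and the methylene end C3, and O2 is bonded to C1. C1 is bonded to C8, which bears the 4-pyridyl group and the methylene end C5. The other member, `CO[C:4](=[CH2:3])[O:2][CH2:1][C:8](C(=O)C(F)(F)F)=[CH2:5]`, has a trifluoroacetyl group on C8 and is otherwise identical.

B: What does the reaction do with those atoms?

A: The 4-pyridyl member runs as `CO[C:4](=[CH2:3])[O:2][CH2:1][C:8](c1ccncc1)=[CH2:5]>>CO[C:4]([CH2:3][CH2:5][C:8](c1ccncc1)=[CH2:1])=[O:2]`, and the trifluoroacetyl member runs the same way on the same labels. C3-C5 forms and O2-C1 breaks, and the six atoms C3, C4, O2, C1, C8 and C5 make up the ring. C8-C5 and C3-C4 drop to single bonds, and C1-C8 and C4-O2 rise to double bonds.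

B: Where does the varied group stand relative to the bonds that form and break?

A: On C8, which is in neither C3-C5 nor O2-C1 and is bonded to C5 and to C1.

B: What would one expect from the structures alone?

A: The forecaster reasoned that the methoxy group on C4 would make C3 a nucleophile attacking C5. It reasoned that a trifluoroacetyl group on C8 would pull density out of the C8-C5 double bond and make C5 a much better partner for C3. The forecaster judged that a 4-pyridyl group would activate the same double bond much more weakly. The forecaster expected the trifluoroacetyl member to have the lower barrier, and it guessed the size of the gap from the strength of the two acceptors. Unless the sentence names something else, read every energy as electronic energy at ωB97M-V/def2-TZVP on geometries from B3LYP-D3(BJ)/def2-SVP in the gas phase and every barrier as measured from the reactant at its lowest located minimum. Each member's transition state is a boat; the chair paths are not compared here. On the ordering of the two members, the blind forecast that the trifluoroacetyl member would have the lower barrier holds: the barrier in electronic energy above the reactant at its lowest located minimum at ωB97M-V/def2-TZVP//B3LYP-D3(BJ)/def2-SVP in the gas phase for the trifluoroacetyl member, 18.6 kcal/mol, is lower than that for the 4-pyridyl member, 25.9 kcal/mol. The blind forecast of 3.0 kcal/mol for the gap by which the trifluoroacetyl member would lie below the other, both barriers taken in electronic energy above the reactant at its lowest located minimum at ωB97M-V/def2-TZVP//B3LYP-D3(BJ)/def2-SVP in the gas phase, came out 4.3 kcal/mol too small.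

B: State the difference between the members once, on its own.

A: In the calculation, the barrier in electronic energy above the reactant at its lowest located minimum at ωB97M-V/def2-TZVP//B3LYP-D3(BJ)/def2-SVP in the gas phase of the trifluoroacetyl member lies 7.3 kcal/mol below that of the 4-pyridyl member.

B: Now the transition states. Which bond comes next?

A: The forming bond, which ends on C5, next to the group. Bond orders are Wiberg bond orders in the IAO basis and charges are IAO charges, at B3LYP-D3(BJ)/def2-SVP. The share of its change in bond order that C3-C5 has made at the transition state of the 4-pyridyl member, 29%, is smaller than that at the transition state of the trifluoroacetyl member, 40%.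

B: And the bond that breaks, at C1?

A: The share of its change in bond order that O2-C1 has made at the transition state of the 4-pyridyl member, 44%, is larger than that at the transition state of the trifluoroacetyl member, 23%. For the trifluoroacetyl member on its own, C3-C5 is further along than O2-C1 at the transition state of the trifluoroacetyl member.

B: Where do these saddle points stand on the path?

A: The transition state is early in both members.

B: What charges sit on the reacting atoms?

A: At the forming bond, the charge on C3 at the transition state of the 4-pyridyl member, -0.38 e, and that at the transition state of the trifluoroacetyl member, -0.38 e, are about the same, and the charge on C5 at the transition state of the trifluoroacetyl member, -0.19 e, is more positive than that at the transition state of the 4-pyridyl member, -0.22 e. At the breaking bond, the charge on O2 at the transition state of the 4-pyridyl member, -0.43 e, is more negative than that at the transition state of the trifluoroacetyl member, -0.36 e, and the charge on C1 at the transition state of the 4-pyridyl member, -0.09 e, is more negative than that at the transition state of the trifluoroacetyl member, -0.05 e.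

B: Where does the step end?

A: The reaction energy in electronic energy between the reactant and the product, each at its lowest located minimum at ωB97M-V/def2-TZVP//B3LYP-D3(BJ)/def2-SVP in the gas phase for the trifluoroacetyl member, -38.5 kcal/mol, is lower than that for the 4-pyridyl member, -37.2 kcal/mol.

B: And the barriers with the energies from the geometry optimisation itself?

A: The barrier in electronic energy above the reactant at its lowest located minimum at B3LYP-D3(BJ)/def2-SVP in the gas phase for the 4-pyridyl member, 21.3 kcal/mol, is higher than that for the trifluoroacetyl member, 13.1 kcal/mol.

B: Does the share of change at C3-C5 go along with the barrier here?

A: In this pair the lower barrier in electronic energy above the reactant at its lowest located minimum at ωB97M-V/def2-TZVP//B3LYP-D3(BJ)/def2-SVP in the gas phase goes with the larger share of its change in bond order that C3-C5 has made at the transition state.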